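The bonds to track in `Clc1ccc([C:5](=[CH:6]/[CH:7]=[CH2:10])/[CH:4]=[CH:3]\[CH3:2])cc1>>Clc1ccc([C:5](/[CH:6]=[CH:7]\[CH3:10])=[CH:4]/[CH:3]=[CH2:2])cc1` are the two at H2. H2-C10 forms. H2-C2 breaks. The step drawn here, read from left to right, is a [1,7]-sigmatropic hydrogen shift.

The reactant is an open triene: a chain of seven carbons running C2, C3, C4, C5, C6, C7, C10, with double bonds at C3-C4, C5-C6 and C7-C10. C2 is a methyl carbon, and H2 is one of its three hydrogens. C10 is a methylene end at the other terminus of the chain, with two hydrogens. Neither terminal carbon bears anything but hydrogens and its link to the chain. C3, C4, C6 and C7 each carry one hydrogen. C5, the middle carbon of the chain, carries no hydrogen; its substituent is a para-chlorophenyl group, and the chlorine stands on the ring carbon opposite the attachment to C5. As drawn, C2 and C5 stand on the same side of the C3-C4 double bond, and C4 and C7 on the same side of the C5-C6 double bond.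

In the same step, every bond of the chain changes its order. C2-C3 rises to a double bond, C4-C5 rises to a double bond, and C6-C7 rises to a double bond. C3-C4 drops to a single bond, C5-C6 drops to a single bond, and C7-C10 drops to a single bond.

New in the product are a methylene end at C2, which now bears two hydrogens, and a methyl group at C10, which now bears three, the former H2 among them. Its plain SMILES, `C=C/C=C(\C=C/C)c1ccc(Cl)cc1`, is that of the reactant, `C=C/C=C(\C=C/C)c1ccc(Cl)cc1`: the same compound, with the labels running the other way along the chain.

Gas phase, electronic energies, barriers from the reactant at its lowest located minimum; the geometries come from B3LYP-D3(BJ)/def2-SVP. This step's barrier is 20.8 kcal/mol at B3LYP-D3(BJ)/def2-SVP and 22.7 kcal/mol at B3LYP-D3(BJ)/def2-TZVP: it moves by +1.9 kcal/mol. Of its class 151 steps are computed alike: for them that move has a median of +2.1 kcal/mol, and eight of ten lie between +1.8 kcal/mol and +2.7 kcal/mol: this step lies inside that span. For a next step of this class computed alike: add the class's median to the barrier at B3LYP-D3(BJ)/def2-SVP and allow for 0.6 kcal/mol: so near the sum came to the barrier at B3LYP-D3(BJ)/def2-TZVP in eight of ten or more of these steps. This step's own sum, 22.9 kcal/mol, misses its barrier at B3LYP-D3(BJ)/def2-TZVP by 0.2 kcal/mol: within the allowance.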